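In `Cl[C:8]#[N+:5][O-:7].COC(=O)[C:4]#[C:6]C(C)(C)C>>COC(=O)[c:4]1[o:7][n:5][c:8](Cl)[c:6]1C(C)(C)C` the bonds to be made are C8-C6 and O7-C4, and the bonds that change without being lost are N5-O7, C8-N5 and C6-C4. The step drawn here, read from left to right, is a 1,3-dipolar cycloaddition of a nitrile oxide to an alkyne.

One reactant, `[O-:7][N+:5]#[C:8]Cl`, is a three-atom unit running from C8 through N5 to O7. C8 carries a chlorine atom and is joined to N5 by a triple bond. N5 bears a formal positive charge and is joined by a single bond to O7, which bears a formal negative charge. The two formal charges cancel within the molecule, and the open ends of the unit are C8 and O7.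

The other reactant, `COC(=O)[C:4]#[C:6]C(C)(C)C`, has its triple bond between C4 and C6, and neither of these carbon atoms bears hydrogen. C4 carries a methyl ester group, attached through the carbonyl carbon. C6 carries a tert-butyl group, attached through its quaternary carbon.

The labels fix the orientation of the two partners: C8, the carbon atom with chlorine, bonds to C6, the alkyne carbon with the tert-butyl group, and O7 bonds to C4, the alkyne carbon with the ester group. At the saddle point the reacting atoms form a ring of five atoms.

The product, `COC(=O)[c:4]1[o:7][n:5][c:8](Cl)[c:6]1C(C)(C)C`, contains a new ring of five atoms, closed by the new bonds C8-C6 and O7-C4, and it carries no formal charges. As drawn, C8-N5 drops to a double bond and C6-C4 drops to a double bond.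

Geometries from B3LYP-D3(BJ)/def2-SVP; on them electronic energies in the gas phase, barriers from the separated molecules. This step's barrier reads 7.2 kcal/mol at B3LYP-D3(BJ)/def2-SVP and 10.4 kcal/mol at B3LYP-D3(BJ)/def2-TZVP, a move by +3.2 kcal/mol. Eight of ten of the 111 steps of its class computed alike show a move between +2.2 kcal/mol and +3.8 kcal/mol, with a median of +2.8 kcal/mol: this step lies inside that span. What to allow for on a next step of this class computed alike: 1.0 kcal/mol around the barrier at B3LYP-D3(BJ)/def2-SVP with the class's median added, as in eight of ten or more of these steps. For this step the sum is 10.0 kcal/mol and the barrier at B3LYP-D3(BJ)/def2-TZVP 10.4 kcal/mol: 0.4 kcal/mol apart, within the allowance; with nothing added the two barriers lie 3.2 kcal/mol apart; this step is itself among the 111 steps counted.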